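The difluoromethyl member: `FC(F)[C:2](=[CH2:9])[N-:1][N+:3]#[C:6]c1ccccc1>>FC(F)[C:2]1=[N:1][N:3]=[C:6](c2ccccc2)[CH2:9]1`

The propyl member: `CCC[C:2](=[CH2:9])[N-:1][N+:3]#[C:6]c1ccccc1>>CCC[C:2]1=[N:1][N:3]=[C:6](c2ccccc2)[CH2:9]1`

The two reactions drawn here belong to one class: read from left to right, each is a 1,5-electrocyclisation of an N-vinyl nitrile imine.

The two structures differ at one position, the group on C2: a carbon bearing two fluorine atoms and one hydrogen in the difluoromethyl member, an unbranched chain of three carbons in the propyl member. Each reactant is an open chain of five reacting atoms. The methylene end C9 is double-bonded to C2, and C2 is bonded to N1, which carries a formal negative charge. N1 is bonded to N3, which carries a formal positive charge, and N3 is triple-bonded to C6, which bears a phenyl group. In both reactions the new bond C6-C9 forms and closes the ring. N1-C2 rises to a double bond, C2-C9 drops to a single bond, and C6-N3 goes from triple to double as drawn. No bond breaks. The varied group stands directly on C2, an atom whose bonds to N1 and C9 change order; C2 is not an end of the new bond, but C9, which is, is its neighbour. Each product is a neutral five-membered ring with two adjacent nitrogen atoms. In it, C2 and C6 each carry a double bond to nitrogen, and the methylene group C9 stands between them.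

A barrier means, for both members, the height above the reactant at its lowest located minimum; the level B3LYP-D3(BJ)/def2-SVP and the gas phase apply to every barrier here; which barrier is the lower is said only for gaps over 1.0 kcal/mol; no structure is optimised anew for the other kind of energy: geometries and harmonic frequencies are those of B3LYP-D3(BJ)/def2-SVP; a zero-point-corrected energy holds the electronic energy and the zero-point energy of the harmonic vibrations. For the difluoromethyl member the barrier in electronic energy is 18.2 kcal/mol, for the propyl member it is 17.0 kcal/mol: the two lie 1.2 kcal/mol apart, and the propyl member has the lower barrier. In the zero-point-corrected energy, the difluoromethyl member has a barrier of 17.6 kcal/mol and the propyl member one of 16.4 kcal/mol; the gap is 1.2 kcal/mol, and the lower barrier is the propyl member's. Going from electronic energy to the zero-point-corrected energy, the barrier of the difluoromethyl member moves by -0.6 kcal/mol, that of the propyl member by -0.6 kcal/mol; the gap, the propyl member's barrier less the difluoromethyl member's, stays at -1.2 kcal/mol: unchanged to the tenth. Across 86 counted pairs of 59 reactions in this class, a gap moves by 0.1 kcal/mol in the median where a barrier moves by 0.6 kcal/mol (sizes alone), and by 0.1 kcal/mol or less in eight pairs of ten; the order that is called in electronic energy, in 41 pairs, stands in the zero-point-corrected energy in 36, is turned round in none and is too close to call in 5; this pair is among those counted. Turning to a further pair of the class, the gap in electronic energy carries over to the zero-point-corrected energy as it is, within 0.1 kcal/mol in eight cases of ten; against a gap's 0.1 kcal/mol, a barrier's own median move is 0.6 kcal/mol: twice as much or more; the 0.1 kcal/mol comes from the spread of the gaps' moves and says nothing of the error of the harmonic treatment. With 0.0 kcal/mol, the move of this pair's gap lies within the allowance of 0.1 kcal/mol; and the order stands: the lower barrier is the propyl member's in electronic energy and in the zero-point-corrected energy.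

How often such an estimate holds was counted on some computed cases of the class; for further cases it may hold less often.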